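In `C[C:8](C)=[N+:1]=[N-:7].C[C:6]#[C:2]CO>>C[C:8]1(C)[N:1]=[N:7][C:6](C)=[C:2]1CO`, two methyl groups sit on the diazo carbon C8, a hydroxymethyl group sits on the alkyne carbon C2, and a methyl group sits on the alkyne carbon C6. The two bonds that form are C8-C2 and N7-C6, and the ring of the product holds C8, N1, N7, C6 and C2. The step drawn here, read from left to right, is a 1,3-dipolar cycloaddition of a diazo compound to an alkyne.

From the structures one would expect the two methyl groups on C8 to donate electron density and raise the occupied frontier orbital of the diazo compound. The forecaster reasoned that the alkyne would offer no electron-withdrawing group to lower its empty orbital. An unactivated alkyne should also react less readily than an activated alkene. The forecaster argued that the addition would demand bending at both alkyne carbons. The methyl groups on C8 and the hydroxymethyl group on C2 should also get in each other's way at the forming C8-C2 bond. The forecaster expected the step to release energy because two new sigma bonds would replace an alkyne pi bond and the pi system of the dipole. The forecaster reasoned that the new ring would temper this release somewhat.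

The first question is how high the saddle point lies. What follows is electronic energy at ωB97M-V/def2-TZVP on geometries from B3LYP-D3(BJ)/def2-SVP in the gas phase, with each barrier counted from the separated molecules, wherever nothing else is named. The calculation gives a 13.6 kcal/mol barrier at ωB97M-V/def2-TZVP//B3LYP-D3(BJ)/def2-SVP in the gas phase, in electronic energy, above the separated molecules. The blind forecast of 21.0 kcal/mol for the barrier in electronic energy above the separated molecules at ωB97M-V/def2-TZVP//B3LYP-D3(BJ)/def2-SVP in the gas phase turned out 7.4 kcal/mol too high.

Zero-point energy brings a 14.6 kcal/mol barrier at ωB97M-V/def2-TZVP//B3LYP-D3(BJ)/def2-SVP in the gas phase, in electronic energy with zero-point energy, above the separated molecules. Enthalpy comes to a 14.0 kcal/mol barrier at ωB97M-V/def2-TZVP//B3LYP-D3(BJ)/def2-SVP in the gas phase, in enthalpy, above the separated molecules. Free energy yields a 28.0 kcal/mol barrier at ωB97M-V/def2-TZVP//B3LYP-D3(BJ)/def2-SVP in the gas phase, in free energy (harmonic, 1 atm), above the separated molecules. The treatment of low modes after Grimme gives each vibration an entropy between that of a harmonic oscillator and that of a free rotor, closer to the rotor the softer the vibration, while zero-point energy and enthalpy stay harmonic. With that treatment the saddle point stands at a 27.8 kcal/mol barrier at ωB97M-V/def2-TZVP//B3LYP-D3(BJ)/def2-SVP in the gas phase, in free energy (low modes after Grimme, 1 atm), above the separated molecules. The molar standard state brings a 26.0 kcal/mol barrier at ωB97M-V/def2-TZVP//B3LYP-D3(BJ)/def2-SVP in the gas phase, in free energy (low modes after Grimme, 1 M), above the separated molecules. Its harmonic counterpart is a 26.1 kcal/mol barrier at ωB97M-V/def2-TZVP//B3LYP-D3(BJ)/def2-SVP in the gas phase, in free energy (harmonic, 1 M), above the separated molecules.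

The count can also start from the complex that the two partners form. From that zero the calculation finds a 17.2 kcal/mol barrier at ωB97M-V/def2-TZVP//B3LYP-D3(BJ)/def2-SVP in the gas phase, in electronic energy, above the complex of the two partners. The same zero carries a 20.1 kcal/mol barrier at ωB97M-V/def2-TZVP//B3LYP-D3(BJ)/def2-SVP in the gas phase, in free energy (low modes after Grimme, 1 atm), above the complex of the two partners. Counted from the complex of the two partners the barrier in electronic energy at B3LYP-D3(BJ)/def2-SVP in the gas phase is 5.0 kcal/mol higher than counted from the separated molecules. Keep basis-set superposition in mind: with a double-zeta basis, partners that sit close use each other's basis functions, so the complex and the saddle point both come out a few kcal/mol too low relative to the separated molecules.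

The path ends at the product `CC1=C(CO)C(C)(C)N=N1`. The step has a reaction energy of -60.6 kcal/mol at ωB97M-V/def2-TZVP//B3LYP-D3(BJ)/def2-SVP in the gas phase, in electronic energy, between the separate, relaxed molecules of the two sides. The blind forecast of -40.0 kcal/mol for the reaction energy in electronic energy between the separate, relaxed molecules of the two sides at ωB97M-V/def2-TZVP//B3LYP-D3(BJ)/def2-SVP in the gas phase turned out 20.6 kcal/mol too high. The path has a reaction energy of -56.0 kcal/mol at ωB97M-V/def2-TZVP//B3LYP-D3(BJ)/def2-SVP in the gas phase, in electronic energy, between the minima at the two ends of the path. The geometry level shows a reaction energy of -51.6 kcal/mol at B3LYP-D3(BJ)/def2-SVP in the gas phase, in electronic energy, between the minima at the two ends of the path.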